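The step runs as follows: `CC(=O)N[C@@H](C[C:4](c1ccccc1)=[O:5])c1ccco1.[IrH+:7]<-1<-2<-3<-4<-5(<-[cH]6[cH]1[cH-]2[cH]4[cH]36)[N:2](S(=O)(=O)c1ccc(C)cc1)CC[NH2:1]5>>CC(=O)N[C@@H](C[C@H:4](c1ccccc1)[OH:5])c1ccco1.[Ir+:7]<-1<-2<-3<-45([N:2](S(=O)(c6ccc(C)cc6)=O)CC[NH:1]5)<-[cH]5[cH]4[cH]1[cH]2[cH-]35`. Starting at the acetyl methyl group, the drawing passes through the amide nitrogen to a carbon bearing a furan ring, then through a methylene group to the ketone carbon C4, which holds a phenyl ring and O5. The partner beside it centres on Ir7, which carries H7 and the sulfonylated N2, while an ethylene bridge leads from N2 to N1, the bearer of H1. What happens here is the reduction of a carbonyl group by an iridium hydride and the amine bound beside it. The ligands of Ir7 at the start include cyclopentadienyl and a tosylated ethylenediamine. Arrows in the drawing mark atoms through which ligands lend electrons to the metal, and arrows from neighbouring carbons stand together for one side-on hold. The energies and structures were produced by a neural network potential named OrbMol v2. The whole is neutral, as the charges drawn on the metal and on its ring cancel. At the start and at the end the two molecules form a single complex. In the drawing C4-H7 and O5-H1 form while Ir7-H7 and N1-H1 break. In the arrangement computed, the aromatic ring on C4 points away from the ring ligand of Ir7.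

The forecaster was given the drawing, the kind of step, the method and a note on the starting form, but no number. The forecaster read a concerted delivery from the outer sphere, in which the hydride led while the proton stayed largely shared through a strong hydrogen bond. It judged that the unmethylated ring, a weaker donor than a permethylated one, and the tight hold of iridium on hydride both pushed the barrier up. It reasoned that the tosyl group, by pulling density from N2, helped the emerging amido metal and made the proton on N1 more acidic. Loss of aryl conjugation at C4 counted as a cost, and the approach seemed a less favoured one for lacking an attractive contact between aryl and ring hydrogens. It judged that the remote acetamide and furan groups acted alike in the start and the saddle, and that their contributions largely cancelled. The new carbon-hydrogen and oxygen-hydrogen links seemed roughly to offset the lost metal-hydrogen and nitrogen-hydrogen links, which left a moderate barrier, a slightly uphill step and a somewhat late saddle.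

OrbMol v2 approximates ωB97M-V/def2-TZVPD; a small network taught at that level on similar steps corrected its electronic energies. Electronic energies include no zero-point energy, while a hydrogen moves in this step. Values are gas-phase electronic energy, measured from the starting minimum. The step demands a climb of 23.1 kcal/mol to the saddle point. A single conformer and arrangement of the partners was followed, and a lower one may exist. The step ends 9.6 kcal/mol above its start, leaving 13.5 kcal/mol for the reverse step. For the barrier the forecast was 13.0 kcal/mol, 10.1 kcal/mol too low. On the end minus the start the forecaster gave 4.0 kcal/mol, which is 5.6 kcal/mol too low.

Attention now passes to the transferring hydrogens and their neighbours. Ir7-H7 runs from 1.59 Å before the step to 2.00 Å in the transition state, and C4-H7 is 1.20 Å at the saddle point and 1.10 Å after the step. N1-H1 is 1.02 Å before the step and 1.15 Å at the transition state, and O5-H1 is 0.97 Å after the step. O5-C4 passes from 1.22 Å before the step to 1.34 Å at the saddle and to 1.43 Å after the step. Ir7-N1 is 2.13 Å before the step, 2.08 Å in the transition state and 1.93 Å after the step, and Ir7-N2 is 2.10 Å before the step, 2.03 Å in the transition structure and 2.02 Å after the step. At the saddle point the angle Ir7-H7-C4 comes to 156°, and the angle N1-H1-O5 is 169° at the saddle point. At the transition state the hydride lies nearer to carbon than to the metal but still bridges both, and the proton is on the move. The saddle-point length of O5-H1 is left out, as the method fixes it less well. The guess of 1.50 Å for C4-H7 at the saddle turned out 0.30 Å too long, and for Ir7-H7 in the transition structure the guess stood at 1.75 Å, 0.25 Å too short. The remaining steps of the cycle were not calculated.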